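A: Start with what the forecaster could see, and what not. It had the drawn structures, the list of bonds that change, the method and the medium. It had no energy, no length and no bond order from the calculation.

B: Then give me the structures as it saw them.

A: The reactant is `C/[C:2](=[N:6]/[C:3](=O)C(=O)O)[CH2:8]O`. The products are `O=C(O)[C:3](=O)[CH2:8]O` and `C[C:2]#[N:6]`. C2 is the imine carbon; it carries a methyl group and the hydroxymethyl carbon C8. N6 links C2 to the acyl carbon C3, and C3 carries the carboxylic acid group.

B: What has to happen to the bonds?

A: C8-C3 forms. C8-C2 breaks. C3-N6 breaks. The fragment of C2 and N6 leaves as the nitrile, and C8 ends up on the keto carbon of the other product.

B: So the reacting atoms are C2, N6, C3 and C8. What is their arrangement at the saddle point?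

A: They form a ring of four atoms.

B: How did the forecaster reason toward a barrier from that?

A: The forecaster reasoned that a saturated carbon migrating across four centres would bridge its two partners with poor overlap. It thought that the cyclic array would bring no special stabilisation. The forecaster argued that the carbonyl on C3 could take up electron density as the bond to nitrogen weakens, and it expected only partial relief from that. The hydroxyl group and the acid group were thought to be spectators. The shift should therefore be costly, in the forecaster's view.

B: And the geometry?

A: The forecaster assumed that the bond between acyl carbon and nitrogen would start out amide-like and should be well stretched at the saddle point. It reasoned that the bond from the migrating carbon to the imine carbon would be roughly midway through breaking while the new bond would be roughly midway through forming. The forecaster concluded that the saddle point should lie neither toward the reactant nor toward the product.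

B: Now the calculation. Take the geometry of the migrating carbon.

A: The optimised path starts with a C8-C2 distance of 1.53 Å at the reactant end of the path, and the saddle point has a C8-C2 distance of 2.25 Å at the transition state. On that length, the forecast of 2.05 Å for C8-C2 came out 0.20 Å too short.

B: Where is C8 relative to its new partner?

A: The computed structure shows a C8-C3 distance of 1.96 Å, which becomes a C8-C3 distance of 1.51 Å at the product end of the path. C8-C2 at the transition state, 2.25 Å, is longer than C8-C3, 1.96 Å.

B: And the bond to nitrogen?

A: It begins with a C3-N6 distance of 1.36 Å at the reactant end of the path and reaches a C3-N6 distance of 1.58 Å at the transition state. The forecast of 1.95 Å for C3-N6 came out 0.37 Å too long.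

B: Lengths are one measure. How far has each bond come in bond order?

A: A word on definitions: the bond orders are of Wiberg's kind, in the IAO basis and the charges are IAO charges. By that measure, C8-C2 has made 77% of its change in bond order at the transition state, and C8-C3 has made 47% of its change in bond order. For the third bond, C3-N6 has made 44% of its change in bond order.

B: Which of the two breaking bonds is the weaker one at that point?

A: The bond order of C8-C2 at the transition state, 0.22, is smaller than that of C3-N6, 0.69. Along the whole path, along the path C8-C2 changes before C3-N6, and along the path the bonds change in one stage.

B: What about C2-N6, the bond that stays?

A: The calculation finds C2-N6 with a bond order of 2.15 at the transition state.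

B: Does the migrating carbon pick up charge?

A: C8 goes from a charge of -0.06 e on C8 at the reactant end of the path to a charge of -0.11 e on C8 at the transition state.

B: Then the place of the saddle point on the path.

A: On average the three forming and breaking bonds stand at 56% of their change in bond order. As to its position, the blind forecast that the transition state would be central holds: the saddle point is central.

B: That leaves the energies. How are they counted?

A: What follows is electronic energy at B3LYP-D3(BJ)/def2-SVP in the gas phase wherever nothing else is named, with each barrier counted from the minimum at the reactant end of the path. Between the two ends the path has a reaction energy in electronic energy between the minima at the two ends of the path at B3LYP-D3(BJ)/def2-SVP in the gas phase that comes to 7.4 kcal/mol.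

B: How high is the saddle point?

A: The four-atom ring costs an 82.6 kcal/mol barrier in electronic energy above the minimum at the reactant end of the path at B3LYP-D3(BJ)/def2-SVP in the gas phase. For the height, the blind forecast of 55.0 kcal/mol for the barrier in electronic energy above the minimum at the reactant end of the path at B3LYP-D3(BJ)/def2-SVP in the gas phase came out 27.6 kcal/mol too low.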